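Start with what is drawn. The diene `CC[C:5]([CH:4]=[CH2:8])=[CH2:3]` carries an ethyl group on C5, one of its two inner carbons, and C5 also holds the methylene end C3. The other inner carbon, C4, bears one hydrogen and holds the methylene end C8. The partner `FC[CH:1]=[O:7]` is an aldehyde: C1 is the carbonyl carbon, double-bonded to O7, and it bears a fluoromethyl group.

Whichever way the two molecules meet, two new bonds form and a six-membered ring with one oxygen closes. The para pairing is drawn as `CC[C:5]([CH:4]=[CH2:8])=[CH2:3].FC[CH:1]=[O:7]>>CC[C:5]1=[CH:4][CH2:8][C@@H:1](CF)[O:7][CH2:3]1`: C8-C1 forms and C3-O7 forms, giving `CCC1=CC[C@@H](CF)OC1`. The meta pairing is drawn as `CC[C:5]([CH:4]=[CH2:8])=[CH2:3].FC[CH:1]=[O:7]>>CC[C:5]1=[CH:4][CH2:8][O:7][C@@H:1](CF)[CH2:3]1`: C3-C1 forms and C8-O7 forms, giving `CC[C:5]1=[CH:4][CH2:8][O:7][C@@H:1](CF)[CH2:3]1` on the exo path and `CC[C:5]1=[CH:4][CH2:8][O:7][C@H:1](CF)[CH2:3]1` on the endo path. These two products are mirror images, and the hand drawn is arbitrary: each path gives both enantiomers. In the para product O7 is joined to C3, the methylene beside the ethyl-bearing carbon; in the meta product O7 is joined to C8. In both pairings C4-C5 gains double-bond character, and C3-C5, C4-C8 and C1-O7 drop to single bonds. Each pairing goes by an endo and an exo name, so four paths start from one pair of molecules.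

From these structures the forecaster reasoned that the ethyl group on C5 would put the largest occupied-orbital amplitude on C3. It reasoned that the empty orbital of the carbonyl would be concentrated on C1. The forecaster expected that pairing C3 with C1 would be the match and that both para paths would carry a mismatch. The forecaster argued that the fluoromethyl group would cost some repulsion on the endo paths. Exo should then sit slightly below endo within each pairing. The forecaster expected that the barriers would rise from the exo meta path through the endo meta path and the exo para path to the endo para path.

Unless the sentence names something else, read every energy as electronic energy at ωB97M-V/def2-TZVP on geometries from B3LYP-D3(BJ)/def2-SVP in the gas phase and every barrier as measured from the separated molecules. On the sequence of the four paths, the blind forecast that the barriers would rise in the order the exo meta path, the endo meta path, the exo para path and the endo para path does not hold: in rising order of the barrier in electronic energy above the separated molecules at ωB97M-V/def2-TZVP//B3LYP-D3(BJ)/def2-SVP in the gas phase: the endo meta path, 20.3 kcal/mol; the exo meta path, 22.6 kcal/mol, and the endo para path, 23.0 kcal/mol, about the same; the exo para path, 24.3 kcal/mol.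

Now to the transition states, where on all four paths the reacting atoms form a ring of six atoms. The charges are IAO charges and the bond orders are of Wiberg's kind, in the IAO basis, at B3LYP-D3(BJ)/def2-SVP. In the calculation, C8-C1 stands at 47% of its change in bond order at the transition state of the endo para path, and C3-O7 stands at 35% of its change in bond order. With the same two bonds, C8-C1 stands at 46% of its change in bond order at the transition state of the exo para path, and C3-O7 stands at 34% of its change in bond order. Turning to the meta pairing, C3-C1 stands at 47% of its change in bond order at the transition state of the exo meta path, and C8-O7 stands at 31% of its change in bond order. Its endo partner has the same two bonds: C3-C1 stands at 48% of its change in bond order at the transition state of the endo meta path, and C8-O7 stands at 32% of its change in bond order.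

Within the meta pairing, the endo meta path is favoured over the exo meta path, of the paths computed, and the barrier in electronic energy above the separated molecules at ωB97M-V/def2-TZVP//B3LYP-D3(BJ)/def2-SVP in the gas phase of the endo meta path lies 2.3 kcal/mol below that of the exo meta path. Across the two pairings, the barrier in electronic energy above the separated molecules at ωB97M-V/def2-TZVP//B3LYP-D3(BJ)/def2-SVP in the gas phase of the endo meta path lies 2.7 kcal/mol below that of the endo para path. The remaining comparison is this one: the barrier in electronic energy above the separated molecules at ωB97M-V/def2-TZVP//B3LYP-D3(BJ)/def2-SVP in the gas phase of the endo meta path lies 4.0 kcal/mol below that of the exo para path.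

Where does each saddle point stand along its path? The transition state of the endo para path is central, and the transition state of the exo para path is central. The transition state of the exo meta path is early, and the transition state of the endo meta path is early. For the two new bonds of the meta pairing, C3-C1 is further along than C8-O7 at the transition state of the exo meta path, and C3-C1 is further along than C8-O7 at the transition state of the endo meta path.

Charge comes into view at the carbonyl atoms, starting with a charge of -0.45 e on O7 at the transition state of the endo para path and a charge of 0.15 e on C1. Beside these stand a charge of -0.45 e on O7 at the transition state of the exo para path and a charge of 0.14 e on C1. The meta pairing brings a charge of -0.46 e on O7 at the transition state of the exo meta path and a charge of 0.16 e on C1. Its endo partner brings a charge of -0.46 e on O7 at the transition state of the endo meta path and a charge of 0.16 e on C1.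

What do the ring products give? In rising order of the reaction energy in electronic energy between the separate, relaxed molecules of the two sides at ωB97M-V/def2-TZVP//B3LYP-D3(BJ)/def2-SVP in the gas phase: the exo meta path, -30.9 kcal/mol, and the endo meta path, -30.7 kcal/mol, and the endo para path, -30.7 kcal/mol, and the exo para path, -30.7 kcal/mol, about the same. The small gap between the two meta products can only come from the conformers computed.

A second energy for the same four saddle points gives a barrier on the endo para path of 16.1 kcal/mol in electronic energy above the separated molecules at B3LYP-D3(BJ)/def2-SVP in the gas phase and a barrier on the exo para path of 17.4 kcal/mol in electronic energy above the separated molecules at B3LYP-D3(BJ)/def2-SVP in the gas phase. For the meta pairing the same reading is a barrier on the exo meta path of 16.5 kcal/mol in electronic energy above the separated molecules at B3LYP-D3(BJ)/def2-SVP in the gas phase and a barrier on the endo meta path of 13.6 kcal/mol in electronic energy above the separated molecules at B3LYP-D3(BJ)/def2-SVP in the gas phase.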